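What could a forecaster see before any calculation? It had two drawn structures, the list of bonds that change, the level and the medium. It had no number from the calculation, so every length and every energy had to come from reasoning on the drawings alone.

What do the drawings hold? Partner A is `O=[C:3]=[CH:4]F`, which bears C3 and C4, and partner B is `[O:2]=[CH:7]c1cc(F)cc(F)c1`, which bears O2 and C7. In partner A, C3 carries a doubly bonded oxygen and a double bond to C4, and C4 carries a fluorine. In partner B, C7 is the aldehyde carbon, doubly bonded to O2 and attached to a ring with two fluorines. C4-C7 and C3-O2 are the bonds that form. C4-C3 drops to a single bond, and C7-O2 drops to a single bond. The drawn product holds a four-membered ring of three carbons and one oxygen.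

What shape was forecast for the transition state? The forecaster reasoned that the fluorine on C4 would make C3 a strongly electrophilic site for O2 to attack. It expected the oxygen-carbon contact to govern the transition state, with C3-O2 already well shortened. It expected C4-C7 to remain long, since that bond should close only once the oxygen had attached. The forecaster judged that the averaged progress of the two forming bonds would put the transition state in the middle of the path.

What barrier was forecast? The forecaster reasoned that no acid would assist the oxygen. It also reasoned that the fluorines on the ring would reduce the nucleophilicity of O2 and that this would push the barrier up.

How far apart are the reacting atoms at the saddle point? The optimised structure has C3-O2 measuring 1.76 Å at the transition state. The forecast of 1.75 Å for C3-O2 came out 0.01 Å too short, which counts as a hit. The product end of this bond comes with C3-O2 measuring 1.37 Å at the product end of the path. For the carbon-carbon contact, the same saddle point has C4-C7 measuring 2.57 Å at the transition state. The forecast of 2.30 Å for C4-C7 came out 0.27 Å too short. In the product, the calculation gives C4-C7 measuring 1.55 Å at the product end of the path.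

Where on the path does this structure stand? By bond order is meant the Wiberg bond order in the IAO basis, by charge the IAO charge, at B3LYP-D3(BJ)/def2-SVP. The path has a single stage, and along the path C3-O2 changes before C4-C7. The new contacts appear as C3-O2 with a bond order of 0.44 at the transition state and C4-C7 with a bond order of 0.18. The bonds already present in the partners show C4-C3 with a bond order of 1.41 and C7-O2 with a bond order of 1.47. The central carbon of partner A carries a charge of 0.39 e on C3 at the reactant end of the path and then a charge of 0.40 e on C3 at the transition state. The aldehyde carbon carries a charge of 0.26 e on C7 at the reactant end of the path and then a charge of 0.20 e on C7 at the transition state. C3-O2 stands at 40% of its change in bond order, and C4-C7 stands at 19% of its change in bond order. On average the two forming bonds stand at 29% of their change in bond order. The blind forecast that the transition state would be central does not hold: this is an early transition state.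

What does the step cost? For all that comes now, energies are given in enthalpy at ωB97M-V/def2-TZVP//B3LYP-D3(BJ)/def2-SVP in the gas phase, unless something else is named, and a barrier is counted from the complex of the two partners. On the frontier orbitals, the gap from the HOMO of partner B to the LUMO of partner A at B3LYP-D3(BJ)/def2-SVP, 5.2 eV, is larger than the gap from the HOMO of partner A to the LUMO of partner B at B3LYP-D3(BJ)/def2-SVP, 4.2 eV. Between the two ends of the path stands a reaction energy of -34.7 kcal/mol in enthalpy between the minima at the two ends of the path at ωB97M-V/def2-TZVP//B3LYP-D3(BJ)/def2-SVP in the gas phase. On distortion and interaction, the 15.9 kcal/mol of electronic energy to distort partner A, the 3.2 kcal/mol of electronic energy to distort partner B and the electronic interaction energy of -13.2 kcal/mol between them add up to the barrier of 5.9 kcal/mol in electronic energy above the separated molecules at B3LYP-D3(BJ)/def2-SVP in the gas phase. For the climb itself, the calculation gives a barrier in enthalpy above the complex of the two partners at ωB97M-V/def2-TZVP//B3LYP-D3(BJ)/def2-SVP in the gas phase that comes to 16.3 kcal/mol. The blind forecast of 28.0 kcal/mol for the barrier in enthalpy above the complex of the two partners at ωB97M-V/def2-TZVP//B3LYP-D3(BJ)/def2-SVP in the gas phase came out 11.7 kcal/mol too high.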